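`CC(=O)[N-:6][N+:1](C)=[CH2:8].COC(=O)O[CH:3]=[CH2:9]`

What happens to C8-C3, N6-C9, C8-N1 and C3-C9 in `CC(=O)[N-:6][N+:1](C)=[CH2:8].COC(=O)O[CH:3]=[CH2:9]>>COC(=O)O[C@H:3]1[CH2:8][N:1](C)[N:6](C(C)=O)[CH2:9]1`, and what does the barrier of that step come to? The step drawn here, read from left to right, is a 1,3-dipolar cycloaddition of an azomethine imine to an alkene. C8-C3 and N6-C9 are the two new bonds that have to be made. Nothing has to break outright: C8-N1 drops to a single bond, and C3-C9 drops to a single bond. The azomethine imine `CC(=O)[N-:6][N+:1](C)=[CH2:8]` supplies a chain of three atoms, C8, N1 and N6. C8 is a methylene end, doubly bonded to N1. N1 is the middle atom of the chain: it carries a methyl group and the formal positive charge. N6 carries an acetyl group and the formal negative charge, and it is singly bonded to N1. The alkene `COC(=O)O[CH:3]=[CH2:9]`, methyl vinyl carbonate, supplies two atoms, C3 and C9, joined by the double bond. C3 carries one hydrogen and the oxygen of the carbonate group, which ends in a methoxy group; C9 is a methylene end with no substituent. The pairing as drawn joins the methylene end C8 to the oxygen-bearing C3, and the acetyl-bearing N6 to the methylene end C9. The transition state of this step is endo in shape. The product `COC(=O)O[C@H:3]1[CH2:8][N:1](C)[N:6](C(C)=O)[CH2:9]1` is a pyrazolidine, a saturated five-membered ring of C3, C8, N1, N6 and C9 with both formal charges gone: N1 now bears its methyl group and N6 its acetyl group as neutral nitrogens, and C3, drawn as a stereocentre, keeps the carbonate oxygen. Gas phase, electronic energies, barriers from the separated molecules; the geometries come from B3LYP-D3(BJ)/def2-SVP. Between B3LYP/def2-SVP and B3LYP-D3(BJ)/def2-SVP this step's barrier moves by -9.3 kcal/mol: from 15.2 kcal/mol to 5.9 kcal/mol. That move has a median of -9.6 kcal/mol in its class (95 steps computed alike) and runs from -10.3 kcal/mol to -8.2 kcal/mol in eight of ten: this step lies inside that span. A next step of this class computed alike: its barrier at B3LYP/def2-SVP plus the class's median, give or take 1.4 kcal/mol, is what to expect at B3LYP-D3(BJ)/def2-SVP: it held in eight of ten or more of these steps. On this step itself 15.2 kcal/mol with the median added gives 5.6 kcal/mol, 0.3 kcal/mol from the 5.9 kcal/mol at B3LYP-D3(BJ)/def2-SVP: within that allowance; taken as it is, the barrier at B3LYP/def2-SVP misses that at B3LYP-D3(BJ)/def2-SVP by 9.3 kcal/mol; this step is one of the 95 steps counted.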